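I start with the bonds that change in this step: `[Pd+:1]<-1(<-[P:6](c2ccccc2)(c2ccccc2)CCC[P:5]1(c1ccccc1)c1ccccc1)[CH2:2][CH2:3]c1nc2cc(ccc2cc1[C@@H]1CC(=NN1)c1cc(sc1C)C)C>>[PdH+:1]<-1<-2(<-[P:6](c3ccccc3)(c3ccccc3)CCC[P:5]1(c1ccccc1)c1ccccc1)<-[CH2:2]=[CH:3]2c1nc2cc(C)ccc2cc1[C@H]1NN=C(c2c(C)sc(c2)C)C1`. In the drawing Pd1-H3 forms while C3-H3 breaks; C3 joins Pd1 as part of the bound alkene. As drawn, the step is a beta-hydride elimination at cationic palladium. I keep the drawing in front of me. The neural network potential OrbMol v2 produced the structures and energies. Now I look at what sits on the metal. The ligands on Pd1 at the start include bis(diphenylphosphino)propane. A chain of three carbons links P5 and P6, and each phosphorus carries two phenyl rings. Though it is not drawn, at the start H3 and C3 are already held by Pd1, an agostic contact. C2 is a methylene on Pd1. C3 carries a quinoline ring with a methyl on its benzene half. Beside that attachment sits a five-membered ring with two adjacent nitrogens, and it bears a thiophene with two methyls. The whole bears one positive charge overall, with no counterion.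

The forecaster had the structures, the kind of step and a remark on the starting form, and no number. It reasoned that H3 already sat on the electron-poor metal with the C3-H3 bond stretched, so most of the cost was paid and only a short slide of H3 from C3 to Pd1 remained, which pointed to a small barrier. It judged that the chelating diphosphine would hold the square plane firmly and leave H3 roughly opposite P6, a poor seat for a hydride that would lift both the saddle point and the product a little. Against that, it weighed the electron-poor quinoline ring on C3, which would stabilise the emerging alkene and weaken the C3-H3 bond, and the crowding pyrazoline beside it, which the alkene could turn away. It concluded that these effects nearly cancelled, leaving the hydrido-alkene just above the agostic form. It pictured a late saddle point, with Pd1-H3 near a true hydride length and C3-H3 largely broken, as the step was nearly thermoneutral and the start already stretched.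

The forecast is on the table, and I turn to the calculation. OrbMol v2 approximates ωB97M-V/def2-TZVPD; a small network taught at that level on similar steps corrected the electronic energies. I read the energies first. The zero is the first minimum, with gas-phase electronic energy. The reactant form faces a climb of 5.0 kcal/mol to the saddle point. A single initial conformer underlies the barrier. The guess for the barrier, 4.0 kcal/mol, ended up 1.0 kcal/mol too low. And where does the step end? The end lies 2.8 kcal/mol above the start. For end minus start the forecast was 2.0 kcal/mol, 0.8 kcal/mol too low. Two notes stay with me. In one direction, forward or back, the barrier is near the error of the method. Zero-point energy is missing from the electronic energies, while a hydrogen moves in this step. Where does H3 sit at the top? At the saddle point Pd1-H3 is 1.57 Å, in the product form 1.56 Å. The forecast of 1.60 Å for Pd1-H3 in the transition state was 0.03 Å too long. And the bond it leaves? C3-H3 is 1.19 Å in the reactant form and 1.69 Å in the transition structure. The guess for C3-H3 at the transition state, 1.52 Å, ended up 0.17 Å too short. I follow the carbons next. In the reactant form Pd1-C3 is 2.30 Å, at the saddle point 2.26 Å. Pd1-C2 is 2.03 Å in the reactant form, 2.17 Å at the saddle point and 2.31 Å in the product form. C2-C3 moves from 1.49 Å through 1.40 Å at the saddle to 1.37 Å. I check both phosphorus atoms. Pd1-P6 goes from 2.25 Å in the reactant form to 2.33 Å in the transition structure and to 2.36 Å in the product form. Pd1-P5 runs from 2.34 Å in the reactant form to 2.28 Å in the transition structure and to 2.24 Å in the product form. At the start C2 stands across Pd1 from P5, at the end the former H3 from P6; rearranged forms were not examined.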